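Begin with what the forecaster could see, and what it could not. It had the structures, the bonds that change and the question asked, and it had no number from the calculation. Here is the step as it stood before the forecaster: `s1cccc1Cn1nnnc1[C@@H](N1CCN(CC1)c1sc2c(cc(N)c[c:2]2[F:9])n1)CC.C[S-:7]>>[C@H](CC)(c1n(Cc2sccc2)nnn1)N1CCN(CC1)c1nc2c(s1)[c:2](cc(c2)N)[S:7]C.[F-:9]`. As drawn, the step is an attack of an anionic nucleophile at a halogen-bearing aromatic carbon. Read the drawing with me. In the substrate the ring carbon C2 bears F9, and the methanethiolate carries its negative charge on S7. Two bonds change: C2-S7 forms and C2-F9 breaks. The rest of the substrate is drawn the same on both sides.

So what would you say from the drawing alone? The forecaster reasoned that the ring was poorly activated. It thought the ring lacked any nitro or cyano group placed to help. It argued that the amino group could offer no help from its position meta to C2. The forecaster judged fluoride a poor leaving group, and it thought bare fluoride less stable than thiolate. It expected no long-lived anionic adduct and pictured one concerted displacement. The forecaster assumed that the two partners would bind to each other beforehand, and it reasoned that this binding would add to the climb.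

What of the two bonds at the transition state? The forecaster expected C2-S7 to be almost formed and stretched relative to a normal aryl sulfide. It reasoned that C2-F9 would be clearly elongated, since weak delocalisation of charge would call for substantial loss of fluoride as sulfur came in.

Now open the calculation. OrbMol v2 (a neural network potential) supplied both geometries and energies. Keep this convention in mind: numbers mean gas-phase electronic energy, counted from the partners' complex, except where stated.

How high is the climb? This step has a 4.4 kcal/mol barrier; the blind guess of 30.0 kcal/mol for the barrier was 25.6 kcal/mol too high. Next comes a -33.7 kcal/mol reaction energy, between the minima at either end, with the products together as one complex. The path began from one starting conformer.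

Now to the saddle point itself. GFN2-xTB yielded the Wiberg bond orders and the charges. What do the two partners show? The methanethiolate has given up charge at the transition state, and the substrate has taken up charge at the transition state.

Take the sulfur side. In the product you find C2-S7 of length 1.77 Å at the product end. The saddle point shows C2-S7 with a bond order of 0.32 at the transition state and a C2-S7 distance of 2.40 Å at the transition state. The guess of 2.08 Å for C2-S7 was 0.32 Å too short.

And the bond that breaks? In the reactant you find a C2-F9 separation of 1.34 Å at the start of the path. The saddle point shows C2-F9 with a bond order of 0.92 in the transition structure and a C2-F9 distance of 1.38 Å in the transition structure. The guess of 1.85 Å for C2-F9 was 0.47 Å too long. The potential aims to copy ωB97M-V with def2-TZVPD. To match DFT on steps of this kind, the energy of the saddle point was lowered by three tenths of a kcal/mol.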